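`c1cc([C+]([CH:1]=[CH2:2])[CH:3]=[CH2:4])co1>>c1cc(C2=[CH:3][CH2:4][CH2:2][CH+:1]2)co1`

`Clc1ccc([C+]([CH:1]=[CH2:2])[CH:3]=[CH2:4])cc1>>Clc1ccc(C2=[CH:3][CH2:4][CH2:2][CH+:1]2)cc1`

The pair shown is made of two reactions of a single class: each time, from left to right as drawn, a 4 pi electrocyclic ring closure of a pentadienyl cation.

One swap separates the two drawings: a 3-furyl ring in the 3-furyl member, a 4-chlorophenyl ring in the 4-chlorophenyl member. Left-hand side, both members: a cation whose unlabelled central carbon bears the formal plus charge, the ring group and two vinyl arms. C1 and C2 make up one arm, C3 and C4 the other, each arm drawn with a double bond. Right-hand side, both members: a ring of five carbons. C2-C4 is the new bond that closes it. C2-C1 drops to a single bond, and so does C3-C4. On the right the central carbon is double-bonded to C3, and the formal plus charge stands on C1. No connection between atoms is gone. The changed group is bonded directly to the central carbon on both sides, so it sits on an atom next to C1 and C3, and further off from C2 and C4. In the 4-chlorophenyl member the chlorine stands on the benzene ring opposite the attachment point. In the 3-furyl member the ring oxygen is two bonds from the attachment carbon.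

Structures are not part of the comparison: reactants and products are those optimised at B3LYP-D3(BJ)/def2-SVP for both levels; what is compared throughout is the electronic reaction energy in the gas phase; both reaction energies are defined alike: the difference between the reactant and the product, each at its lowest located minimum, with the left-hand side subtracted; two reaction energies within 1.0 kcal/mol of each other are too close to call; otherwise the more negative one is named as the lower.

The reaction energies at B3LYP-D3(BJ)/def2-SVP are -7.4 kcal/mol (the 3-furyl member) and -7.8 kcal/mol (the 4-chlorophenyl member): too close to call, the difference being 0.4 kcal/mol.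

At ωB97M-V/def2-TZVP, -10.6 kcal/mol is computed as the reaction energy of the 3-furyl member, -12.7 kcal/mol as that of the 4-chlorophenyl member, so that the 4-chlorophenyl member lies 2.1 kcal/mol lower.

On paper, the 4-chlorophenyl member's reaction forwards and the 3-furyl member's backwards add up to an exchange, whose energy is the 4-chlorophenyl member's reaction energy less the 3-furyl member's.

The shifts from B3LYP-D3(BJ)/def2-SVP to ωB97M-V/def2-TZVP are -3.2 kcal/mol (the 3-furyl member) and -4.9 kcal/mol (the 4-chlorophenyl member); with its sign, the difference is -0.4 kcal/mol before and -2.1 kcal/mol after the change, 1.7 kcal/mol apart.

In this class, where 48 pairs of 35 reactions are counted, the median shift of a reaction energy is 3.3 kcal/mol in size, the median change of a difference 1.6 kcal/mol; eight in ten differences change by 3.0 kcal/mol or less; a lower member is named at B3LYP-D3(BJ)/def2-SVP in 46 pairs; at ωB97M-V/def2-TZVP that member stays lower in 43, gives way in none, and the call is too close in 3; this pair was itself counted for the class.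

Given a further pair from this class, estimate the difference at ωB97M-V/def2-TZVP by the one at B3LYP-D3(BJ)/def2-SVP; eight times out of ten the two lie within 3.0 kcal/mol; in 43 of the 46 ranked pairs the lower member stays the same; for a single reaction energy the median shift is 3.3 kcal/mol: at least twice a difference's 1.6 kcal/mol; the accuracy of either level is not what these counts test.

In this pair the difference changes by 1.7 kcal/mol, within the rule's 3.0 kcal/mol; the call is too close at B3LYP-D3(BJ)/def2-SVP; at ωB97M-V/def2-TZVP the lower reaction energy belongs to the 4-chlorophenyl member.

How often such an estimate holds was counted on some computed cases of the class; for further cases it may hold less often.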